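I start with the bonds, reading them off the drawing: `F[C@H:3]([CH:5]=[CH2:1])[C@@H:9](F)[CH:7]=[CH2:6]>>F/[CH:3]=[CH:5]\[CH2:1][CH2:6]/[CH:7]=[CH:9]/F`. C1-C6 has to form, between the two methylene ends. C3-C9 has to break, between the two carbons that carry fluorine. Now the chain. C1 is joined to C5, C5 to C3, C3 to C9, C9 to C7, C7 to C6. So six carbons take part, and the new bond joins the two ends of that chain. C1-C5 drops to a single bond. C6-C7 drops to a single bond. C3-C5 rises to a double bond. C7-C9 rises to a double bond. Each fluorine stays on its carbon. The step drawn here, read from left to right, is a Cope rearrangement. In the calculation the six reacting atoms form a ring at the transition state, and its shape is a chair.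

Three questions are open. How high is the saddle point above the reactant? What becomes of that height when I change the kind of energy I count in? And where does the step end, measured against where it began?

I fix the convention now: unless the sentence names something else, read every energy as electronic energy at ωB97M-V/def2-TZVP on geometries from B3LYP-D3(BJ)/def2-SVP in the gas phase and every barrier as measured from the reactant at its lowest located minimum. For the bare climb, the calculation gives a 39.7 kcal/mol barrier in electronic energy above the reactant at its lowest located minimum at ωB97M-V/def2-TZVP//B3LYP-D3(BJ)/def2-SVP in the gas phase.

Now I add the zero-point energy. That leaves me with a 39.0 kcal/mol barrier in electronic energy with zero-point energy above the reactant at its lowest located minimum at ωB97M-V/def2-TZVP//B3LYP-D3(BJ)/def2-SVP in the gas phase. Going from electronic energy to electronic energy with zero-point energy at B3LYP-D3(BJ)/def2-SVP in the gas phase moves the barrier, counted from the reactant at its lowest located minimum, by 0.7 kcal/mol: the two values count as about the same.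

Enthalpy is my next stop. Here I write down a 38.3 kcal/mol barrier in enthalpy above the reactant at its lowest located minimum at ωB97M-V/def2-TZVP//B3LYP-D3(BJ)/def2-SVP in the gas phase. Going from electronic energy to enthalpy at B3LYP-D3(BJ)/def2-SVP in the gas phase lowers the barrier, counted from the reactant at its lowest located minimum, by 1.4 kcal/mol.

Then comes free energy. The free energy of activation is the difference in free energy between the saddle point and the reactant, the quantity from which a rate is worked out. I take the plain harmonic form, and I get a 40.7 kcal/mol barrier in free energy (harmonic, 1 atm) above the reactant at its lowest located minimum at ωB97M-V/def2-TZVP//B3LYP-D3(BJ)/def2-SVP in the gas phase.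

Now the low modes. Their treatment after Grimme brings me to a 40.0 kcal/mol barrier in free energy (low modes after Grimme, 1 atm) above the reactant at its lowest located minimum at ωB97M-V/def2-TZVP//B3LYP-D3(BJ)/def2-SVP in the gas phase. Going from electronic energy to free energy (low modes after Grimme, 1 atm) at B3LYP-D3(BJ)/def2-SVP in the gas phase moves the barrier, counted from the reactant at its lowest located minimum, by 0.3 kcal/mol: the two values count as about the same.

The standard state remains. For the harmonic form I note a 40.7 kcal/mol barrier in free energy (harmonic, 1 M) above the reactant at its lowest located minimum at ωB97M-V/def2-TZVP//B3LYP-D3(BJ)/def2-SVP in the gas phase. With the low modes treated after Grimme I note a 40.0 kcal/mol barrier in free energy (low modes after Grimme, 1 M) above the reactant at its lowest located minimum at ωB97M-V/def2-TZVP//B3LYP-D3(BJ)/def2-SVP in the gas phase. Going from electronic energy to free energy (low modes after Grimme, 1 M) at B3LYP-D3(BJ)/def2-SVP in the gas phase moves the barrier, counted from the reactant at its lowest located minimum, by 0.3 kcal/mol: the two values count as about the same.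

I turn to the end of the path. The step has a 0.0 kcal/mol reaction energy in electronic energy between the minima at the two ends of the path at ωB97M-V/def2-TZVP//B3LYP-D3(BJ)/def2-SVP in the gas phase. I also note a -2.0 kcal/mol reaction energy in electronic energy between the minima at the two ends of the path at B3LYP-D3(BJ)/def2-SVP in the gas phase.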